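Two small molecules stand on the left of `C[CH:7]=[C:6]=O.C[Si](C)(C)OC[CH:3]=[O:1]>>C[Si](C)(C)OC[C@@H:3]1[C@@H:7](C)[C:6](=O)[O:1]1`, one with a methyl group on a reacting carbon and the other with a silyl ether arm on a reacting carbon. The step drawn here, read from left to right, is a [2+2] cycloaddition of a ketene with a carbonyl compound to a beta-lactone.

In the ketene `C[CH:7]=[C:6]=O`, C7 carries the methyl group and one hydrogen, and a double bond joins it to C6. C6 bears no hydrogen. It has two double bonds, one to C7 and one to its own oxygen, which carries no label and stays a carbonyl oxygen on both sides of the arrow.

The other molecule, `C[Si](C)(C)OC[CH:3]=[O:1]`, is an aldehyde. Its carbonyl carbon C3 carries one hydrogen and a methylene group, and a double bond joins it to O1. The methylene group leads to an oxygen, and that oxygen carries a trimethylsilyl group, three methyl groups on one silicon. The silicon lies three bonds from C3. Neither molecule has a ring or a formal charge.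

Two bonds form between the molecules. C7-C3 forms as a new carbon-carbon bond, and C6-O1 forms as a new carbon-oxygen bond. Inside the ketene, C7-C6 drops to a single bond. Inside the aldehyde, C3-O1 drops to a single bond. The silyl ether arm takes part in none of these changes.

What is new in the product `C[C@H:7]1[C:6](=O)[O:1][C@@H:3]1CO[Si](C)(C)C` is a four-membered ring, a cyclic ester. O1 now bears two ring carbons, C3 and C6. C6 bears its carbonyl oxygen, and C7 bears the methyl group and its hydrogen. C3 bears its hydrogen and the silyl ether arm. C3 and C7 are both stereocentres as drawn.

Both barriers count from the separated molecules, at B3LYP-D3(BJ)/def2-SVP, with geometries and harmonic frequencies of that level, as ideal gases at 298.15 K and 1 atm each; in this class two molecules meet at the saddle point.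

The Gibbs free energy of activation is the electronic barrier plus the changes in zero-point energy and thermal enthalpy, plus the entropy term, which is minus the temperature times the change in entropy.

In electronic energy 16.1 kcal/mol, in free energy 30.8 kcal/mol: this reaction's correction comes to +14.7 kcal/mol.

Two molecules become one unit at the saddle point, so free motion turns into vibration: the entropy term alone comes to +13.5 kcal/mol.

380 reactions counted for the class: a median correction of +14.2 kcal/mol, four in five between +13.6 kcal/mol and +15.1 kcal/mol; here it lies inside that range.

Adding 14.2 kcal/mol to the electronic barrier of each of these reactions gave the one in free energy to within 0.9 kcal/mol in at least four cases in five: the margin to keep.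

Here: 16.1 kcal/mol plus 14.2 kcal/mol makes 30.3 kcal/mol, against 30.8 kcal/mol computed: 0.5 kcal/mol apart, inside the margin.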